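Start with the ring of six reacting atoms in which the bonds change at the saddle point of this step: `O=[N+]([O-])/[CH:9]=[CH:3]/[CH:7]=[CH2:4].C[C:1](C=O)=[CH2:6]>>C[C@:1]1(C=O)[CH2:4][CH:7]=[CH:3][C@H:9]([N+](=O)[O-])[CH2:6]1`. Walk round that ring with me: C4, C7, C3, C9, C6, C1, and on to C4 again.

The step drawn here, read from left to right, is a Diels-Alder reaction.

What can you read off the drawing? In the chain, C9 carries the nitro group and C4 is the methylene end. In the other partner, C1 carries the methyl and formyl groups and C6 is the methylene end. Which bonds are new? Two bonds form, C4-C1 and C9-C6, and the drawn product has a six-membered ring. C7-C3 rises to a double bond. C4-C7, C3-C9 and C1-C6 each drop to a single bond.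

Where do the geometries come from? The saddle point, exo and with the formyl group s-cis to the reacting double bond beside it, and the minima on both sides were optimised at B3LYP-D3(BJ)/def2-SVP. Every other level here is a single point on those geometries. So you have open questions. How high is the barrier at the geometry's own level? How far does that number differ at each other level? What does the whole step release at each of them?

Before any number, note this: the setting, unless another is named: electronic energy, B3LYP-D3(BJ)/def2-SVP, the gas phase, with a barrier measured from the separated molecules.

Take the shifts now, and begin with the two levels that keep the basis set of the geometry's own level. Set against B3LYP-D3(BJ)/def2-SVP, PBE0-D3(BJ)/def2-SVP//B3LYP-D3(BJ)/def2-SVP lowers the barrier, counted from the separated molecules, by 1.9 kcal/mol; both barriers are in electronic energy in the gas phase. Next, with that same basis set, set against B3LYP-D3(BJ)/def2-SVP, ωB97X-D/def2-SVP//B3LYP-D3(BJ)/def2-SVP raises the barrier, counted from the separated molecules, by 3.7 kcal/mol; both barriers are in electronic energy in the gas phase.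

Now come the two levels that share the other basis set. Set against B3LYP-D3(BJ)/def2-SVP, M06-2X/def2-TZVP//B3LYP-D3(BJ)/def2-SVP raises the barrier, counted from the separated molecules, by 5.8 kcal/mol; both barriers are in electronic energy in the gas phase. Beside that, set against B3LYP-D3(BJ)/def2-SVP, ωB97M-V/def2-TZVP//B3LYP-D3(BJ)/def2-SVP raises the barrier, counted from the separated molecules, by 6.8 kcal/mol; both barriers are in electronic energy in the gas phase.

And the barriers themselves, in the same order? Your reference is a 13.3 kcal/mol barrier above the separated molecules, in electronic energy at B3LYP-D3(BJ)/def2-SVP in the gas phase. The calculation then has an 11.4 kcal/mol barrier above the separated molecules, in electronic energy at PBE0-D3(BJ)/def2-SVP//B3LYP-D3(BJ)/def2-SVP in the gas phase. Next comes a 17.0 kcal/mol barrier above the separated molecules, in electronic energy at ωB97X-D/def2-SVP//B3LYP-D3(BJ)/def2-SVP in the gas phase. After that you have a 19.1 kcal/mol barrier above the separated molecules, in electronic energy at M06-2X/def2-TZVP//B3LYP-D3(BJ)/def2-SVP in the gas phase. The list closes with a 20.1 kcal/mol barrier above the separated molecules, in electronic energy at ωB97M-V/def2-TZVP//B3LYP-D3(BJ)/def2-SVP in the gas phase.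

Now look at the other end of the path, the drawn product set against the two starting molecules. What does the step come to overall? Your reference here is a -41.7 kcal/mol reaction energy between the separate, relaxed molecules of the two sides, in electronic energy at B3LYP-D3(BJ)/def2-SVP in the gas phase. The next entry is a -51.9 kcal/mol reaction energy between the separate, relaxed molecules of the two sides, in electronic energy at PBE0-D3(BJ)/def2-SVP//B3LYP-D3(BJ)/def2-SVP in the gas phase. Then comes a -50.2 kcal/mol reaction energy between the separate, relaxed molecules of the two sides, in electronic energy at ωB97X-D/def2-SVP//B3LYP-D3(BJ)/def2-SVP in the gas phase. You read next a -41.9 kcal/mol reaction energy between the separate, relaxed molecules of the two sides, in electronic energy at M06-2X/def2-TZVP//B3LYP-D3(BJ)/def2-SVP in the gas phase. And you finish on a -44.2 kcal/mol reaction energy between the separate, relaxed molecules of the two sides, in electronic energy at ωB97M-V/def2-TZVP//B3LYP-D3(BJ)/def2-SVP in the gas phase.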